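`CC(C)(C)O[C@@H:7]1[C:4](C)=[CH:9][O:6]1>>CC(C)(C)O/[CH:7]=[C:4](\C)[CH:9]=[O:6]`

`CC(=O)[C@@H:7]1[O:6][CH:9]=[C:4]1C>>CC(=O)/[CH:7]=[C:4](\C)[CH:9]=[O:6]`

Each of the two reactions drawn here, read from left to right, is a four-electron ring opening of a 2H-oxete.

The tert-butoxy member and the acetyl member share the same ring and the same change in it. Each starts from a four-membered ring of one oxygen and three carbons, with one carbon-carbon double bond in the ring. The ring atoms run O6, C7, C4, C9 and back to O6. In both molecules C4 carries a methyl group and is double-bonded to C9, and C9 and C7 each carry one hydrogen. One bond breaks, O6-C7, and that opens the ring. No new bond forms between atoms that were apart. Around the ring, O6-C9 rises to a double bond, C4-C7 rises to a double bond, and C9-C4 drops to a single bond. The one group that differs sits on C7, an atom of the breaking bond. In the tert-butoxy member, C7 carries a tert-butoxy group, attached through its oxygen. In the acetyl member, C7 carries an acetyl group, attached through its carbonyl carbon. Each product is an open chain with an aldehyde at C9, O6 being its oxygen, and a double bond between C4 and C7. On that double bond the tert-butoxy member's product keeps its ether oxygen, and the acetyl member's product keeps its ketone carbonyl.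

Two barriers that lie 1.0 kcal/mol or less apart count as too close to call; all barriers here come from one level, B3LYP-D3(BJ)/def2-SVP, in the gas phase; either member's barrier starts from the reactant at its lowest located minimum; each structure is optimised at B3LYP-D3(BJ)/def2-SVP, and the harmonic frequencies are computed on it at the same level; zero-point-corrected means that the zero-point energy of the harmonic vibrations is added to the electronic energy.

The barriers in electronic energy are 11.3 kcal/mol for the tert-butoxy member and 27.0 kcal/mol for the acetyl member: the tert-butoxy member has the lower barrier, by 15.7 kcal/mol.

In the zero-point-corrected energy, the tert-butoxy member has a barrier of 10.2 kcal/mol and the acetyl member one of 25.4 kcal/mol; between the two lies a gap of 15.2 kcal/mol, the tert-butoxy member being the lower.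

The tert-butoxy member's barrier moves by -1.1 kcal/mol from electronic energy to the zero-point-corrected energy, the acetyl member's by -1.6 kcal/mol; the gap, the acetyl member's barrier less the tert-butoxy member's, goes from +15.7 kcal/mol to +15.2 kcal/mol: a move of 0.5 kcal/mol.

Over 368 counted pairs, made of 264 reactions of this class, a barrier's move has a median size of 1.8 kcal/mol, a gap's move one of 0.1 kcal/mol, and eight of ten gaps move by no more than 0.3 kcal/mol; where the gap is called in electronic energy, in 296 pairs, the order holds in the zero-point-corrected energy in 291, turns in none and is too close to call in 5; this pair is among those counted.

For a further pair of this class, the gap in electronic energy carries over to the zero-point-corrected energy as it is, within 0.3 kcal/mol in eight cases of ten; a barrier by itself moves by 1.8 kcal/mol in the median, at least twice as far as a gap (0.1 kcal/mol); what is counted is what the change of the kind of energy does to a pair's gap, not the error of the harmonic treatment.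

With 0.5 kcal/mol, the move of this pair's gap lies beyond the allowance of 0.3 kcal/mol; and the order stands: the lower barrier is the tert-butoxy member's in electronic energy and in the zero-point-corrected energy.

How often such an estimate holds was counted on some computed cases of the class; for further cases it may hold less often.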